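Which groups sit on or next to the reacting atoms? The drawn reaction gives them: `CC(=O)[N-:9][N+:5](C)=[CH2:7].c1coc(C[C:1]#[CH:2])n1>>CC(=O)[N:9]1[N:5](C)[CH2:7][CH:2]=[C:1]1Cc1ncco1`.

The step drawn here, read from left to right, is a 1,3-dipolar cycloaddition of an azomethine imine to an alkyne.

What does the first molecule on the left carry? It is an open chain with two nitrogens side by side. N9 bears the formal negative charge and an acetyl group. N5 bears the formal positive charge and a methyl group, and a double bond joins it to C7, a methylene carbon with two hydrogens.

What does the second molecule carry? A triple bond joins C1 and C2. C2 ends the chain and bears one hydrogen. C1 bears a methylene group, and this group links it to an oxazole ring at the carbon that stands between the ring oxygen and the ring nitrogen.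

Which bonds are new on the product side? Two bonds form: C7-C2 and N9-C1. The methylene carbon C7 bonds to C2, the alkyne end with the hydrogen, and the acetyl-bearing N9 bonds to C1, the alkyne carbon with the methylene group.

What ring results? The product holds a five-membered ring of two nitrogens and three carbons, and its atoms run N9, N5, C7, C2, C1.

Which bonds are gone? No bond breaks outright. C7-N5 drops to a single bond, and C2-C1, a triple bond on the left, is a double bond in the ring of the product.

What becomes of the formal charges? The product, drawn neutral, shows none on N9 or N5.

A reaction energy is the difference between the separate, relaxed molecules of the two sides; the geometries come from B3LYP-D3(BJ)/def2-SVP and stay the same at both levels; all energies are electronic energies in the gas phase.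

For this step the calculation gives a reaction energy of -66.7 kcal/mol at B3LYP-D3(BJ)/def2-SVP and of -57.9 kcal/mol at B3LYP-D3(BJ)/def2-TZVP: the reaction energy shifts by +8.8 kcal/mol.

Among the 448 steps counted for this class, the shift has its median at +9.2 kcal/mol; +8.2 kcal/mol to +10.2 kcal/mol holds eight of ten; this step, one of those counted, lies inside that span.

With a further step of this class in hand, add 9.2 kcal/mol to its reaction energy at B3LYP-D3(BJ)/def2-SVP to estimate the one at B3LYP-D3(BJ)/def2-TZVP, give or take 1.0 kcal/mol, that span's farthest reach from its median; what the margin covers is the shift's spread among the counted steps, not the error of either level.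

This step by the rule: -66.7 kcal/mol plus 9.2 kcal/mol comes to -57.5 kcal/mol; at B3LYP-D3(BJ)/def2-TZVP the calculation gives -57.9 kcal/mol; the difference, 0.4 kcal/mol, is inside the margin; the rule aside, 8.8 kcal/mol separates the value at B3LYP-D3(BJ)/def2-SVP from the value at B3LYP-D3(BJ)/def2-TZVP.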